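A: The drawn ring of `O=[c:1]1[o:4][n:3][c:5]([CH2:6]CC(F)(F)F)[o:2]1` has five atoms. C1 carries the exocyclic oxygen and sits between O2 and O4. N3 is bonded to O4. C5 sits between N3 and O2 and carries the alkyl chain through C6, and that chain ends in a trifluoromethyl group.

B: And the step as drawn?

A: It reads `O=[c:1]1[o:4][n:3][c:5]([CH2:6]CC(F)(F)F)[o:2]1>>O=[C:1]=[O:4].FC(F)(F)C[CH2:6][N:3]=[C:5]=[O:2]`. As drawn, from left to right, this step is a loss of carbon dioxide from a dioxazolone to an isocyanate (the Lossen type).

B: Which bonds change?

A: C6-N3 forms, while C6-C5, N3-O4 and C1-O2 break. C5-O2 and O4-C1 each rise to a double bond.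

B: What would one expect from the structures alone?

A: The forecaster reasoned that the barrier would come mainly from stretching N3-O4 and C1-O2 while the alkyl group begins to bridge C5 and N3. It thought a primary alkyl carbon should migrate reasonably, though less readily than an aryl group. It expected the trifluoromethyl group to slow the shift slightly. The forecaster argued that a weak nitrogen-oxygen bond would be traded for two very stable cumulated products, so the reaction should run downhill.

B: How high is the climb in the calculation?

A: The level is ωB97M-V/def2-TZVP//B3LYP-D3(BJ)/def2-SVP in the gas phase and the energies are given in electronic energy, unless something else is named; a barrier is counted from the reactant at its lowest located minimum. Across the levels, the barrier in electronic energy above the reactant at its lowest located minimum in the gas phase, always with the saddle point and the minima on both sides as optimised at B3LYP-D3(BJ)/def2-SVP, comes to 39.0 kcal/mol at B3LYP-D3(BJ)/def2-SVP, 38.7 kcal/mol at B3LYP-D3(BJ)/6-31G(d), 45.2 kcal/mol at M06-2X/def2-TZVP, 45.7 kcal/mol at ωB97X-D/def2-SVP and 41.5 kcal/mol at ωB97M-V/def2-TZVP. The blind forecast of 31.0 kcal/mol for the barrier in electronic energy above the reactant at its lowest located minimum at ωB97M-V/def2-TZVP//B3LYP-D3(BJ)/def2-SVP in the gas phase came out 10.5 kcal/mol too low.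

B: Take the levels one at a time, each against the geometry's own.

A: With the other basis set, set against B3LYP-D3(BJ)/def2-SVP, B3LYP-D3(BJ)/6-31G(d)//B3LYP-D3(BJ)/def2-SVP moves the barrier, counted from the reactant at its lowest located minimum, by 0.2 kcal/mol, which counts as about the same, both in electronic energy in the gas phase. For the second functional, set against B3LYP-D3(BJ)/def2-SVP, M06-2X/def2-TZVP//B3LYP-D3(BJ)/def2-SVP raises the barrier, counted from the reactant at its lowest located minimum, by 6.3 kcal/mol, both in electronic energy in the gas phase. In the third case, set against B3LYP-D3(BJ)/def2-SVP, ωB97X-D/def2-SVP//B3LYP-D3(BJ)/def2-SVP raises the barrier, counted from the reactant at its lowest located minimum, by 6.7 kcal/mol, both in electronic energy in the gas phase.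

B: What does a continuum around the molecule do?

A: In the first medium, going from the gas phase to a conductor-like polarizable continuum model of toluene at B3LYP-D3(BJ)/def2-SVP, in electronic energy, moves the barrier, counted from the reactant at its lowest located minimum, by 1.0 kcal/mol, which counts as about the same. In the second, going from the gas phase to a conductor-like polarizable continuum model of acetonitrile at B3LYP-D3(BJ)/def2-SVP, in electronic energy, raises the barrier, counted from the reactant at its lowest located minimum, by 2.0 kcal/mol. Swapping the model, going from the gas phase to the SMD (solvation model based on density) continuum model of acetonitrile at B3LYP-D3(BJ)/def2-SVP, in electronic energy, raises the barrier, counted from the reactant at its lowest located minimum, by 2.1 kcal/mol.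

B: Where does the step lead?

A: The path ends at a reaction energy of -39.4 kcal/mol in electronic energy between the minima at the two ends of the path at ωB97M-V/def2-TZVP//B3LYP-D3(BJ)/def2-SVP in the gas phase. The geometry's own level gives a reaction energy of -44.5 kcal/mol in electronic energy between the minima at the two ends of the path at B3LYP-D3(BJ)/def2-SVP in the gas phase. Full separation brings a reaction energy of -36.2 kcal/mol in electronic energy between the separate, relaxed molecules of the two sides at ωB97M-V/def2-TZVP//B3LYP-D3(BJ)/def2-SVP in the gas phase. The blind forecast of -72.0 kcal/mol for the reaction energy in electronic energy between the separate, relaxed molecules of the two sides at ωB97M-V/def2-TZVP//B3LYP-D3(BJ)/def2-SVP in the gas phase came out 35.8 kcal/mol too low.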